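Methyl member: `FC(F)(F)C[C:5](CC(F)(F)F)=[O+:1][O-:6].C[OH:8]>>C[O:8][C:5](CC(F)(F)F)(CC(F)(F)F)[O:1][OH:6]`

Hydrogen member: `FC(F)(F)C[C:5](CC(F)(F)F)=[O+:1][O-:6].[OH2:8]>>FC(F)(F)C[C:5](CC(F)(F)F)([O:1][OH:6])[OH:8]`

The pair shown is made of two reactions of a single class: each time, from left to right as drawn, an addition of the O-H bond of a single water or alcohol molecule across a carbonyl oxide, computed in the gas phase.

The single change sits on O8: the methyl member has a methyl group there, the hydrogen member a hydrogen, in each case beside H8. On the left-hand side of each reaction stand two separate molecules. One is the carbonyl oxide `FC(F)(F)C[C:5](CC(F)(F)F)=[O+:1][O-:6]`, common to both members, with C5 double-bonded to O1, a formal positive charge on O1 and a formal negative charge on O6. The other is the partner: `C[OH:8]` in the methyl member, `[OH2:8]` in the hydrogen member. On the right-hand side stands a single molecule: `C[O:8][C:5](CC(F)(F)F)(CC(F)(F)F)[O:1][OH:6]` in the methyl member, `FC(F)(F)C[C:5](CC(F)(F)F)([O:1][OH:6])[OH:8]` in the hydrogen member. For both members, the right-hand side has two bonds that the left-hand side lacks: C5-O8, which joins the partner to the carbonyl oxide, and O6-H8. O8-H8 is lost. C5-O1 drops to a single bond, and the right-hand side carries no formal charges. The changed group sits on O8 on each side, directly on an atom whose bonds change. On the left-hand side it shares O8 with H8; on the right-hand side it shares O8 with C5, which places it next to that carbon.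

Gas phase and electronic energy are common to the four reaction energies; either member's reaction energy is a difference between the separate, relaxed molecules of the two sides: right-hand side less left-hand side; two reaction energies within 1.0 kcal/mol of each other are too close to call; otherwise the more negative one is named as the lower; structures are not part of the comparison: reactants and products are those optimised at B3LYP-D3(BJ)/def2-SVP for both levels.

Taken at B3LYP-D3(BJ)/def2-SVP, the reaction energy is -50.6 kcal/mol in the methyl member's case and -49.6 kcal/mol in the hydrogen member's; neither is named as the lower, since 1.0 kcal/mol is too close to call.

At ωB97M-V/def2-TZVP the methyl member shows a reaction energy of -49.8 kcal/mol, the hydrogen member one of -47.0 kcal/mol; the methyl member's reaction energy is the lower of the two, by 2.8 kcal/mol.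

Subtracting the methyl member's reaction energy from the hydrogen member's gives the energy of a formal exchange: the hydrogen member's reaction forwards, the methyl member's backwards.

As the level changes, the methyl member's reaction energy shifts by +0.8 kcal/mol, the hydrogen member's by +2.6 kcal/mol; that takes the difference from +1.0 kcal/mol to +2.8 kcal/mol: a change of 1.8 kcal/mol.

In this class, where 156 pairs of 119 reactions are counted, signs aside, the median is 1.4 kcal/mol for a reaction energy's shift and 1.1 kcal/mol for a difference's change, and 1.8 kcal/mol bounds the change in eight pairs out of ten; a lower member can be named at B3LYP-D3(BJ)/def2-SVP in 99 pairs: at ωB97M-V/def2-TZVP the same member is lower in 85, the other in 1, and the call is too close in 13; the pairs counted for the class include this pair.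

For one more pair from the class, estimate the difference at ωB97M-V/def2-TZVP by the one at B3LYP-D3(BJ)/def2-SVP; eight times out of ten the two lie within 1.8 kcal/mol; in 85 of the 99 ranked pairs the lower member stays the same; single reaction energies are shifted more, but less than twice as much: 1.4 kcal/mol against 1.1 kcal/mol in the median; the accuracy of either level is not what these counts test.

In this pair the difference changes by 1.8 kcal/mol, within the rule's 1.8 kcal/mol; at B3LYP-D3(BJ)/def2-SVP no lower member can be named, while at ωB97M-V/def2-TZVP the methyl member lies lower.

How often such an estimate holds was counted on some computed cases of the class; for further cases it may hold less often.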